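Start at the reactant end and take nothing on trust. The step as drawn: `CC(C)[C:1]#[N+:6][O-:8].Cl[CH:3]=[CH2:5]>>CC(C)[C:1]1=[N:6][O:8][CH2:5][C@@H:3]1Cl`. As drawn, from left to right, this step is a 1,3-dipolar cycloaddition of a nitrile oxide to an alkene.

Read the left side atom by atom. C1 carries the isopropyl group and a triple bond to N6. N6 bears a positive charge, and O8, bonded to N6, bears a negative one. In the other partner, C3 carries the chlorine and a double bond to C5, and C5 is a methylene end. Now the right side. C1, N6, O8, C5 and C3 make up a five-membered ring, with the chlorine still on C3 and the isopropyl group still on C1. C3 is drawn as a stereocentre there. Two bonds form: C1-C3 and O8-C5. The labels settle the pairing: O8 goes to C5 and C1 goes to C3, so the methylene end meets oxygen and the chlorine-bearing carbon meets the carbon that carries the isopropyl group. C3-C5 drops to a single bond. C1-N6 is drawn triple on the left and double on the right.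

So far this is drawing alone. Heights and distances need terms. Unless something else is named, an energy here is an electronic energy at B3LYP-D3(BJ)/def2-SVP in the gas phase and a barrier is counted from the complex of the two partners. Also, by bond order is meant the Wiberg bond order in the IAO basis.

The atoms to watch are C1, C3, O8 and C5. Where does the transition state lie? The transition state is reached at 36% of the stretch of the path in which the bonds change. Take C1-C3 and O8-C5 at that spot: once 36% of the stretch of the path in which the bonds change lies behind, the electronic energy at B3LYP-D3(BJ)/def2-SVP in the gas phase has come to 16.7 kcal/mol above the complex of the two partners; C1-C3 measures 2.18 Å (bond order 0.32), O8-C5 measures 2.26 Å (0.26).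

How high is the saddle point, counted in the terms just named? The calculation gives a barrier of 16.7 kcal/mol in electronic energy above the complex of the two partners at B3LYP-D3(BJ)/def2-SVP in the gas phase. Beside it stands a barrier of 19.1 kcal/mol in electronic energy above the complex of the two partners at ωB97M-V/def2-TZVP//B3LYP-D3(BJ)/def2-SVP in the gas phase.

How far have the two forming bonds come at the transition state? The two forming bonds have made 29% of their change in bond order at the transition state, on average: by that measure (under 40% early, over 60% late) it is early; where it lies on the way, in per cent of the stretch, is another measure. Along the path the bonds change in one stage.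

What has become of C1-C3 and O8-C5 beyond the barrier? Once 99% of the stretch of the path in which the bonds change lies behind, the electronic energy at B3LYP-D3(BJ)/def2-SVP in the gas phase has come to 28.3 kcal/mol below the complex of the two partners; C1-C3 measures 1.56 Å (bond order 0.97), O8-C5 measures 1.61 Å (0.86).

Careful: the path goes on beyond the point at 99% of that stretch: the energy there is still 7.8 kcal/mol above the minimum at the product end of the path. The step as a whole comes out with a -36.1 kcal/mol reaction energy in electronic energy between the minima at the two ends of the path at B3LYP-D3(BJ)/def2-SVP in the gas phase. B3LYP-D3(BJ)/def2-SVP puts this step's reaction energy too high: on the same geometries ωB97M-V/def2-TZVP gives -43.4 kcal/mol.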